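`C[C@H:1]([CH2:5][CH:7]=[CH2:2])[C:8](F)=[CH2:9]`

A methyl group sits on C1, and a fluorine sits on its neighbour C8, in the step `C[C@H:1]([CH2:5][CH:7]=[CH2:2])[C:8](F)=[CH2:9]>>C/[CH:1]=[C:8](\F)[CH2:9][CH2:2][CH:7]=[CH2:5]`. C1 is also bonded to the methylene carbon C5, which is joined to the alkene carbon C7, and C7 is doubly bonded to the end carbon C2. C8 is doubly bonded to the end carbon C9. As drawn, C2-C9 forms and C5-C1 breaks. C7-C5 rises to a double bond, and so does C1-C8. C2-C7 drops to a single bond, and so does C8-C9. The step drawn here, read from left to right, is a Cope rearrangement. At the transition state the reacting atoms form a ring of six atoms in a boat shape.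

The forecaster reasoned that a boat should lie above a chair through eclipsing of the allyl ends. It thought that the methyl group on C1 would slightly weaken the breaking bond. It reasoned that the fluorine on C8 would have a small effect on the barrier, perhaps a slight lowering. The forecaster argued that the move to a more substituted internal alkene should be stabilising. It expected the step to run downhill.

Unless something else is named, barriers are counted from the reactant at its lowest located minimum and given in electronic energy, in the gas phase, at ωB97M-V/def2-TZVP//B3LYP-D3(BJ)/def2-SVP. The climb to the saddle point appears in the calculation as a barrier that comes to 44.7 kcal/mol in electronic energy above the reactant at its lowest located minimum at ωB97M-V/def2-TZVP//B3LYP-D3(BJ)/def2-SVP in the gas phase. The blind forecast of 38.0 kcal/mol for the barrier in electronic energy above the reactant at its lowest located minimum at ωB97M-V/def2-TZVP//B3LYP-D3(BJ)/def2-SVP in the gas phase came out 6.7 kcal/mol too low.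

The bare electronic energy leaves out one term. Zero-point energy is the vibrational energy that a molecule retains even in its lowest vibrational state. Including it gives a barrier that comes to 43.3 kcal/mol in electronic energy with zero-point energy above the reactant at its lowest located minimum at ωB97M-V/def2-TZVP//B3LYP-D3(BJ)/def2-SVP in the gas phase. The barrier, counted from the reactant at its lowest located minimum, falls by 1.4 kcal/mol when electronic energy with zero-point energy takes the place of electronic energy at B3LYP-D3(BJ)/def2-SVP in the gas phase. Next in the series comes a barrier that comes to 42.9 kcal/mol in enthalpy above the reactant at its lowest located minimum at ωB97M-V/def2-TZVP//B3LYP-D3(BJ)/def2-SVP in the gas phase. The step after that yields a barrier that comes to 44.4 kcal/mol in free energy (harmonic, 1 atm) above the reactant at its lowest located minimum at ωB97M-V/def2-TZVP//B3LYP-D3(BJ)/def2-SVP in the gas phase. The barrier, counted from the reactant at its lowest located minimum, moves by 0.3 kcal/mol when free energy (harmonic, 1 atm) takes the place of electronic energy at B3LYP-D3(BJ)/def2-SVP in the gas phase: the two values count as about the same. A separate treatment of the low modes leaves a barrier that comes to 43.9 kcal/mol in free energy (low modes after Grimme, 1 atm) above the reactant at its lowest located minimum at ωB97M-V/def2-TZVP//B3LYP-D3(BJ)/def2-SVP in the gas phase. The change of standard state gives a barrier that comes to 44.4 kcal/mol in free energy (harmonic, 1 M) above the reactant at its lowest located minimum at ωB97M-V/def2-TZVP//B3LYP-D3(BJ)/def2-SVP in the gas phase and a barrier that comes to 43.9 kcal/mol in free energy (low modes after Grimme, 1 M) above the reactant at its lowest located minimum at ωB97M-V/def2-TZVP//B3LYP-D3(BJ)/def2-SVP in the gas phase.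

The count may also start elsewhere, and the calculation has a barrier that comes to 42.8 kcal/mol in electronic energy above the minimum at the reactant end of the path at ωB97M-V/def2-TZVP//B3LYP-D3(BJ)/def2-SVP in the gas phase.

The step has a -0.8 kcal/mol reaction energy in electronic energy between the reactant and the product, each at its lowest located minimum at ωB97M-V/def2-TZVP//B3LYP-D3(BJ)/def2-SVP in the gas phase. The path shows a -1.7 kcal/mol reaction energy in electronic energy between the minima at the two ends of the path at ωB97M-V/def2-TZVP//B3LYP-D3(BJ)/def2-SVP in the gas phase. The two minima give a -2.5 kcal/mol reaction energy in electronic energy between the minima at the two ends of the path at B3LYP-D3(BJ)/def2-SVP in the gas phase. On the reaction energy, the blind forecast of -4.0 kcal/mol for the reaction energy in electronic energy between the reactant and the product, each at its lowest located minimum at ωB97M-V/def2-TZVP//B3LYP-D3(BJ)/def2-SVP in the gas phase came out 3.2 kcal/mol too low.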